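Can you walk me through this step, `O=[N+]([O-])c1ccc([C:2](=[O:3])[N-:6][N+:8]#[C:1]c2ccccc2)cc1>>O=[N+]([O-])c1ccc(-[c:2]2[o:3][c:1](-c3ccccc3)[n:8][n:6]2)cc1`?

Let's begin with the bonds. One bond has to be made, C1-O3, and none has to break outright. Look at how the atoms are linked in the reactant: O3 is double-bonded to C2, and the chain through N6 and N8 runs on to C1, so joining O3 to C1 closes a ring. The product is a five-membered ring. In the drawing, the C2-O3 double bond drops to a single bond and N6-C2 rises to a double bond, while C1-N8, drawn as a triple bond in the reactant, becomes a ring bond. N6 carries the formal negative charge and N8 the formal positive one. C2 bears a phenyl ring with a nitro group para to it, and C1 bears a plain phenyl ring.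

As drawn, from left to right, this step is a ring closure of an N-acyl nitrile imine to a 1,3,4-oxadiazole.

That leaves several open questions. How close are O3 and C1 at the saddle point? Have N6-C2, C1-N8 and C2-O3 moved by then? Does the charge on either end of the new bond change on the way? How high is the climb, and where does the step end?

Start with the path itself: the path runs in one stage. The saddle point has a single imaginary frequency of 194i cm-1. The optimised structure has C1-O3 measuring 2.30 Å at the transition state, and the closed ring has C1-O3 measuring 1.36 Å at the product end of the path.

To see how far each bond has come, we need a common scale. Charges are IAO charges and bond orders are Wiberg bond orders in the IAO basis, at B3LYP-D3(BJ)/def2-SVP. C1-O3 stands at 16% of its change in bond order at the transition state, which corresponds to a C1-O3 bond order of 0.22. Beside it stand an N6-C2 bond order of 1.23, a C1-N8 bond order of 2.21 and a C2-O3 bond order of 1.58. This is an early transition state.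

Now the charges at the two ends of the new bond. The calculation has -0.48 e on O3 at the reactant end of the path, next to -0.47 e on O3 at the transition state. At the other end, the charges are 0.12 e on C1 at the reactant end of the path, next to 0.21 e on C1 at the transition state.

That brings us to the energy. Unless something else is named, an energy here is an electronic energy at ωB97X-D/def2-TZVP on geometries from B3LYP-D3(BJ)/def2-SVP in the gas phase, and a barrier is counted from the minimum at the reactant end of the path. The climb comes out as a 7.3 kcal/mol barrier in electronic energy above the minimum at the reactant end of the path at ωB97X-D/def2-TZVP//B3LYP-D3(BJ)/def2-SVP in the gas phase. The step ends with a -36.0 kcal/mol reaction energy in electronic energy between the minima at the two ends of the path at ωB97X-D/def2-TZVP//B3LYP-D3(BJ)/def2-SVP in the gas phase.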